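Which bonds change between the labelled atoms in this step, and how high is its barrier? In `C/[CH:9]=[CH:6]/[CH:1]=[CH:3]\[C:7](c1cccnc1)=[C:8]=O>>C[C@@H:9]1[CH:6]=[CH:1][CH:3]=[C:7](c2cccnc2)[C:8]1=O`, a methyl group and a hydrogen sit on C9, one end of the open chain, and a pyridyl group sits on C7, right next to the other end, C8. As drawn, from left to right, this step is a six-electron ring closure of a dienylketene to a cyclohexa-2,4-dienone. The pyridyl group is a pyridine ring joined through the carbon next but one to its nitrogen. The reactant is an open chain of six carbons, running C9, C6, C1, C3, C7, C8, and C6, C1 and C3 each carry one hydrogen and no other group. C8 carries its oxygen by a double bond and is the central carbon of the ketene. The chain has three carbon-carbon double bonds, between C9 and C6, between C1 and C3, and between C7 and C8. The one between C1 and C3 is drawn cis, with C6 and C7 on the same side. The one between C9 and C6 is drawn trans, with the methyl group and C1 on opposite sides. One bond forms, C8-C9, between the two ends of the chain, and no bond breaks. C7-C3 rises to a double bond and C1-C6 rises to a double bond. C8-C7, C3-C1 and C6-C9 each drop to a single bond. The product has a new six-membered carbon ring. In it C8 is a ring ketone carbon bonded to C7 and C9, and C9 is a saturated ring carbon bearing the methyl group and a hydrogen, drawn with one defined configuration. Gas phase, electronic energies, barriers from the reactant at its lowest located minimum; the geometries come from B3LYP-D3(BJ)/def2-SVP. Between B3LYP/def2-SVP and B3LYP-D3(BJ)/def2-SVP this step's barrier moves by -2.5 kcal/mol: from 11.6 kcal/mol to 9.1 kcal/mol. Its class, 83 steps computed alike, has a median of -1.9 kcal/mol for that change, with eight of ten from -3.6 kcal/mol to -1.0 kcal/mol: this step lies inside that span. The barrier at B3LYP/def2-SVP with the class's median added came within 1.7 kcal/mol of the barrier at B3LYP-D3(BJ)/def2-SVP in eight of ten or more of these steps: allow for as much on a next step of the class. On this step itself 11.6 kcal/mol with the median added gives 9.7 kcal/mol, 0.6 kcal/mol from the 9.1 kcal/mol at B3LYP-D3(BJ)/def2-SVP: within that allowance; without the median added the miss is 2.5 kcal/mol; this step is one of the 83 steps counted.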